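Notes on the carbonyl bridge, so I can retrace this later. The forecaster had the structures, the bonds that change, the level and the medium. It had none of the calculated numbers: no energy, no length, no bond order. So I start where it started, with the drawing.

`COC[C:6]1=[C:5](OC)[C@@H:2]2CC[C@H:3]1[C:7]2=[O:1]>>COC[C:6]1=[CH:3]CC[CH:2]=[C:5]1OC.[C-:7]#[O+:1]`

The step drawn here, read from left to right, is a cheletropic loss of carbon monoxide from a cyclic ketone to a diene.

Reading the left side: a six-membered ring runs through C2, C5, C6, C3 and two methylene carbons. C7 carries O1 and bridges C2 and C3. C5 bears the methoxy group, C6 bears the methoxymethyl group, and C5 and C6 share the double bond. Reading the right side: C2-C7 and C3-C7 are gone, and C7 leaves with O1 as carbon monoxide. C2-C5 and C6-C3 rise to double bonds, and C5-C6 drops to a single bond. C2 sits next to the carbon with the methoxy group, and C3 sits next to the carbon with the methoxymethyl group, so the two bridgeheads are different.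

The forecaster argued that this difference should make the two bonds to C7 break unevenly. The forecaster thought the methoxy group on C5 would feed electron density toward the C5-C2 side as C2-C7 stretched. That should let C2-C7 run out longer than C3-C7, with both bonds clearly breaking and neither severed. For the height of the climb, the forecaster reasoned that opening the bicyclic frame and growing conjugation in the ring would stabilise the transition state. The electronic reorganisation of the leaving carbon monoxide was expected to keep the barrier under that of an unassisted carbon-carbon homolysis. The forecaster judged that a conjugated diene and a very stable small molecule would make a strong driving force. That force should pull the transition state slightly toward the reactant side. The forecaster concluded that the transition state would be central.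

Now the calculation. What follows is electronic energy at B3LYP-D3(BJ)/def2-SVP in the gas phase wherever nothing else is named, with each barrier counted from the minimum at the reactant end of the path. The path runs in one stage. The overall balance of the step is a 5.3 kcal/mol reaction energy in electronic energy between the minima at the two ends of the path at B3LYP-D3(BJ)/def2-SVP in the gas phase.

Then the height of the path. The climb comes out as a barrier in electronic energy above the minimum at the reactant end of the path at B3LYP-D3(BJ)/def2-SVP in the gas phase that comes to 33.5 kcal/mol. The blind forecast of 29.0 kcal/mol for the barrier in electronic energy above the minimum at the reactant end of the path at B3LYP-D3(BJ)/def2-SVP in the gas phase lies 4.5 kcal/mol under the calculated value.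

On to the geometry of the two bridge bonds. The intact bicycle has C2-C7 measuring 1.55 Å at the reactant end of the path and C3-C7 measuring 1.54 Å. Next comes C2-C7 measuring 2.19 Å at the transition state. The forecast of 2.25 Å for C2-C7 is 0.06 Å longer than the calculated value and counts as a hit. The other bridge bond shows C3-C7 measuring 1.97 Å. The forecast of 2.05 Å for C3-C7 is 0.08 Å longer than the calculated value and counts as a hit. Side by side, C2-C7 at the transition state, 2.19 Å, is longer than C3-C7, 1.97 Å.

Lengths alone leave out the electrons, so bond orders come next. By bond order is meant the Wiberg bond order in the IAO basis, by charge the IAO charge. The bridge bonds have a C2-C7 bond order of 0.35 at the transition state and a C3-C7 bond order of 0.47. Around the ring the optimised structure has a C2-C5 bond order of 1.36, a C6-C3 bond order of 1.33 and a C5-C6 bond order of 1.30. The departing carbonyl unit has a C7-O1 bond order of 2.19.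

Last question: how far along is the saddle point? C2-C7 has made 62% of its change in bond order, and C3-C7 has made 50% of its change in bond order. On average the two breaking bonds stand at 56% of their change in bond order. The blind forecast that the transition state would be central holds: the transition state is central.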